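The labelled reaction `C[C:5]1=[CH:4][C@H:8]2[C:2](=O)[O:9][C@@H:7]1[CH:10]=[C:3]2c1ccccc1>>O=[C:2]=[O:9].C[c:5]1[cH:7][cH:10][c:3](-c2ccccc2)[cH:8][cH:4]1` puts a methyl group on C5 and a phenyl group on C3, and each of these carbons stands next to a bridgehead: C5 is bonded to C7, and C3 is bonded to C8. Both bridgeheads carry one hydrogen. Three bridges link them. One holds C5 and C4, joined by a double bond as drawn, and a second holds C3 and C10, also joined by a double bond. The third is the ester group, with its carbonyl carbon C2 on C8 and its ring oxygen O9 on C7. C4 and C10 each carry one hydrogen.

Two bonds break, C8-C2 and C7-O9. The ester bridge leaves as carbon dioxide, with C2 and O9 still bonded to each other. C7 and C8 keep their hydrogens. The carbons that remain make up a benzene ring running C5, C7, C10, C3, C8, C4, which places the methyl and phenyl groups para to each other. The step drawn here, read from left to right, is a retro-Diels-Alder loss of carbon dioxide from the bicyclic adduct of a 2-pyrone and an alkyne.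

How high is the saddle point between these structures? Does that height depend on where the count begins? What becomes of it when the energy method changes and the structures do not?

An answer needs a convention: barriers are counted from the reactant at its lowest located minimum; unless something else is named they are given in electronic energy, in the gas phase, at ωB97M-V/def2-TZVP//B3LYP-D3(BJ)/def2-SVP. For this step the calculation finds an 18.8 kcal/mol barrier in electronic energy above the reactant at its lowest located minimum at ωB97M-V/def2-TZVP//B3LYP-D3(BJ)/def2-SVP in the gas phase. The path itself begins at a minimum of its own, and counting from there leaves an 18.7 kcal/mol barrier in electronic energy above the minimum at the reactant end of the path at ωB97M-V/def2-TZVP//B3LYP-D3(BJ)/def2-SVP in the gas phase.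

The next thing to vary is the method behind the energy. The barrier in electronic energy above the reactant at its lowest located minimum in the gas phase, always with the saddle point and the minima on both sides as optimised at B3LYP-D3(BJ)/def2-SVP, comes to 13.8 kcal/mol at B3LYP-D3(BJ)/def2-SVP, 19.1 kcal/mol at M06-2X/6-311+G(d,p), 19.3 kcal/mol at M06-2X/def2-TZVP, 17.7 kcal/mol at ωB97X-D/def2-TZVP and 18.8 kcal/mol at ωB97M-V/def2-TZVP. Three of these methods can each be set against the method of the geometries. The comparison opens with one basis set: in electronic energy in the gas phase, the change from B3LYP-D3(BJ)/def2-SVP to M06-2X/6-311+G(d,p)//B3LYP-D3(BJ)/def2-SVP raises the barrier, counted from the reactant at its lowest located minimum, by 5.3 kcal/mol. With the same functional and another basis set, in electronic energy in the gas phase, the change from B3LYP-D3(BJ)/def2-SVP to M06-2X/def2-TZVP//B3LYP-D3(BJ)/def2-SVP raises the barrier, counted from the reactant at its lowest located minimum, by 5.5 kcal/mol. The remaining comparison involves another functional: in electronic energy in the gas phase, the change from B3LYP-D3(BJ)/def2-SVP to ωB97X-D/def2-TZVP//B3LYP-D3(BJ)/def2-SVP raises the barrier, counted from the reactant at its lowest located minimum, by 3.9 kcal/mol.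

Where does the step lead? The step has a -45.1 kcal/mol reaction energy in electronic energy between the minima at the two ends of the path at ωB97M-V/def2-TZVP//B3LYP-D3(BJ)/def2-SVP in the gas phase. It also has a -50.2 kcal/mol reaction energy in electronic energy between the minima at the two ends of the path at B3LYP-D3(BJ)/def2-SVP in the gas phase.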